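Question: in the step drawn here, which bonds are new on the product side, which are gone, and what stands at the reacting atoms?

The reactant is `CS[C:6](=[S:9])[O:8][c:3]1cccc(-c2cccc(C#N)c2)c1`. Its central carbon C6 bears a methylsulfanyl group, a single bond to O8 and a double bond to S9, which makes C6-S9 a thiocarbonyl group. S9 is terminal, with no other partner. O8 links C6 to C3, a carbon of a benzene ring. The two ring atoms next to C3 each carry hydrogen. A second benzene ring stands meta to C3, joined to the first by a single bond, and that second ring bears a cyano group meta to the bond between the rings. The product is `CS[C:6]([S:9][c:3]1cccc(-c2cccc(C#N)c2)c1)=[O:8]`. In this isomer, C6 bears a carbonyl oxygen, O8, which is terminal, and S9 links C6 to C3, so that C6 carries two sulfur atoms.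

As drawn, from left to right, this step is a 1,3 shift of an aryl group from oxygen to sulfur in O-aryl thiono compounds.

One bond is new on the product side: C3-S9, between the ring carbon and the sulfur that was terminal in the reactant. One bond is gone: C3-O8. At C6, the bond C6-S9 drops to a single bond and the bond O8-C6 rises to a double bond. Read as a chain, the reactant runs C3, O8, C6, S9 and the product runs O8, C6, S9, C3: the ring carbon stands at the oxygen end on one side and at the sulfur end on the other.

The two levels differ in how the energy is computed, not in the structures: the geometries are those of B3LYP-D3(BJ)/def2-SVP; all energies are electronic energies in the gas phase; by reaction energy is meant the difference between the reactant and the product, each at its lowest located minimum. This step's reaction energy is -13.9 kcal/mol at M06-2X/def2-TZVP and -15.1 kcal/mol at ωB97M-V/def2-TZVP: the reaction energy shifts by -1.2 kcal/mol. Over 253 counted steps of this class, shifts run from -1.5 kcal/mol to -1.1 kcal/mol in eight cases of ten, with a median of -1.2 kcal/mol; among those counted, this step lies inside that span. On a further step of the class, its reaction energy at M06-2X/def2-TZVP less 1.2 kcal/mol stands for the one at ωB97M-V/def2-TZVP, with a margin of 0.3 kcal/mol, as far as that span reaches from the median; it is the shift's spread that the margin measures: how near either level comes to the true value is another matter. Worked on this step, -13.9 kcal/mol less 1.2 kcal/mol makes -15.1 kcal/mol: the value at ωB97M-V/def2-TZVP, to the tenth; if the 1.2 kcal/mol is left out, the gap comes to 1.2 kcal/mol.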